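What has to change in `COC(OC)/[CH:7]=[CH:8]/[CH2:4][O:3][CH:9]=[CH2:1]` for it to become `COC(OC)[C@@H:7]([CH2:1][CH:9]=[O:3])[CH:8]=[CH2:4]`? One bond forms, C1-C7, and one bond breaks, O3-C4. Around them the double bonds move: C9-O3 rises to a double bond and C4-C8 rises to a double bond, while C1-C9 drops to a single bond and C8-C7 drops to a single bond. C1, C9, O3, C4, C8 and C7 make up a chain in the reactant, and C1-C7 joins its two ends. At the saddle point the reacting atoms form a ring of six atoms, in a boat shape. The dimethoxymethyl group stays on C7 throughout, and the product carries an aldehyde at C9.

Before any height is quoted, a sceptic asks what kind of number it is. Here energies are given in electronic energy at B3LYP-D3(BJ)/def2-SVP in the gas phase, unless something else is named, and a barrier is counted from the reactant at its lowest located minimum. The saddle point and the minima on both sides were optimised at that level, and every other level enters as a single point on those geometries.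

How high is the climb at the geometry's own level? The computed answer is a 31.3 kcal/mol barrier in electronic energy above the reactant at its lowest located minimum at B3LYP-D3(BJ)/def2-SVP in the gas phase. What does a second basis set with the same functional give? That single-point set yields a 29.9 kcal/mol barrier in electronic energy above the reactant at its lowest located minimum at B3LYP-D3(BJ)/def2-TZVP//B3LYP-D3(BJ)/def2-SVP in the gas phase. And the next level? There the calculation finds a 38.9 kcal/mol barrier in electronic energy above the reactant at its lowest located minimum at M06-2X/6-31G(d)//B3LYP-D3(BJ)/def2-SVP in the gas phase. Two levels remain. One gives a 36.5 kcal/mol barrier in electronic energy above the reactant at its lowest located minimum at ωB97X-D/6-311+G(d,p)//B3LYP-D3(BJ)/def2-SVP in the gas phase. The other gives a 38.7 kcal/mol barrier in electronic energy above the reactant at its lowest located minimum at ωB97X-D/def2-SVP//B3LYP-D3(BJ)/def2-SVP in the gas phase.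

How much energy separates the two sides? At the geometry's own level the step has a -17.6 kcal/mol reaction energy in electronic energy between the separate, relaxed molecules of the two sides at B3LYP-D3(BJ)/def2-SVP in the gas phase.

How far does each barrier stand from that of the geometry's own level? In electronic energy in the gas phase, the change from B3LYP-D3(BJ)/def2-SVP to B3LYP-D3(BJ)/def2-TZVP//B3LYP-D3(BJ)/def2-SVP lowers the barrier, counted from the reactant at its lowest located minimum, by 1.4 kcal/mol. In electronic energy in the gas phase, the change from B3LYP-D3(BJ)/def2-SVP to M06-2X/6-31G(d)//B3LYP-D3(BJ)/def2-SVP raises the barrier, counted from the reactant at its lowest located minimum, by 7.6 kcal/mol. In electronic energy in the gas phase, the change from B3LYP-D3(BJ)/def2-SVP to ωB97X-D/6-311+G(d,p)//B3LYP-D3(BJ)/def2-SVP raises the barrier, counted from the reactant at its lowest located minimum, by 5.2 kcal/mol. In electronic energy in the gas phase, the change from B3LYP-D3(BJ)/def2-SVP to ωB97X-D/def2-SVP//B3LYP-D3(BJ)/def2-SVP raises the barrier, counted from the reactant at its lowest located minimum, by 7.4 kcal/mol.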